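The question is what the barrier of this step amounts to, given that one saddle point can be quoted as several correct numbers.

Start from the structures. In `[CH2:4]=[C:1](C)[C:5](=[CH2:9])OC`, the four carbons C4, C1, C5 and C9 form a chain with a double bond at each end. C5 carries the methoxy group, C1 carries a methyl group, and C4 and C9 are bare methylene ends. In `[O:6]=[CH:3]c1ncco1`, the aldehyde carbon C3 is doubly bonded to O6 and stands on a five-membered ring that holds one oxygen and one nitrogen, at the ring carbon between those two atoms.

The step as drawn is `CO[C:5]([C:1](C)=[CH2:4])=[CH2:9].c1coc([CH:3]=[O:6])n1>>CO[C:5]1=[C:1](C)[CH2:4][C@@H:3](c2ncco2)[O:6][CH2:9]1`. As drawn, from left to right, this step is a hetero-Diels-Alder reaction of a diene with a heterodienophile.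

Two bonds form, C4-C3 and C9-O6. C3-O6 drops to a single bond, C4-C1 drops to a single bond, C5-C9 drops to a single bond, and C1-C5 rises to a double bond. The product holds a six-membered ring made of C5, C1, C4, C3, O6 and C9. At the transition state the reacting atoms form a ring of six atoms, and its shape is endo.

How high is this saddle point, from which zero is it counted, and what do other levels make of the same geometries?

Unless something else is named, an energy here is an electronic energy at ωB97M-V/def2-TZVP on geometries from B3LYP-D3(BJ)/def2-SVP in the gas phase and a barrier is counted from the separated molecules. The calculation arrives at a barrier that comes to 24.2 kcal/mol above the separated molecules, in electronic energy at ωB97M-V/def2-TZVP//B3LYP-D3(BJ)/def2-SVP in the gas phase.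

The two partners also form a complex, and this minimum at the reactant end of the path offers a starting point of its own. With that minimum as zero, the step has a barrier that comes to 28.7 kcal/mol above the complex of the two partners, in electronic energy at ωB97M-V/def2-TZVP//B3LYP-D3(BJ)/def2-SVP in the gas phase.

How far apart do the two zeros lie? Counted from the complex of the two partners the barrier in electronic energy at B3LYP-D3(BJ)/def2-SVP in the gas phase is 6.5 kcal/mol higher than counted from the separated molecules. The depth of the complex is no sharp number here: in a double-zeta basis close partners borrow each other's basis functions, and that lowers both the complex and the transition state by a few kcal/mol against the separated molecules.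

Now the zero returns to the separated molecules, the geometries stay as they are, and only the level of theory changes. On the geometries optimised at B3LYP-D3(BJ)/def2-SVP, the saddle point's and those of the minima on both sides, the barrier in electronic energy above the separated molecules in the gas phase comes to 18.9 kcal/mol at B3LYP-D3(BJ)/def2-SVP, 27.4 kcal/mol at B3LYP/6-31G(d), 24.8 kcal/mol at M06-2X/def2-TZVP, 25.6 kcal/mol at ωB97X-D/def2-TZVP and 24.2 kcal/mol at ωB97M-V/def2-TZVP.

Each of these can also be set against the level of the geometries themselves. For the smallest basis in the series, in electronic energy in the gas phase, the change from B3LYP-D3(BJ)/def2-SVP to B3LYP/6-31G(d)//B3LYP-D3(BJ)/def2-SVP raises the barrier, counted from the separated molecules, by 8.5 kcal/mol (this shift includes the effect of dropping the dispersion correction). Next, in electronic energy in the gas phase, the change from B3LYP-D3(BJ)/def2-SVP to M06-2X/def2-TZVP//B3LYP-D3(BJ)/def2-SVP raises the barrier, counted from the separated molecules, by 5.9 kcal/mol. Then, in electronic energy in the gas phase, the change from B3LYP-D3(BJ)/def2-SVP to ωB97X-D/def2-TZVP//B3LYP-D3(BJ)/def2-SVP raises the barrier, counted from the separated molecules, by 6.7 kcal/mol.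

Where does the step lead? The path shows a reaction energy of -16.6 kcal/mol between the minima at the two ends of the path, in electronic energy at B3LYP-D3(BJ)/def2-SVP in the gas phase. The step has a reaction energy of -19.8 kcal/mol between the minima at the two ends of the path, in electronic energy at ωB97M-V/def2-TZVP//B3LYP-D3(BJ)/def2-SVP in the gas phase.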